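`C=[C:7]([N:4]=O)[C:2](=O)[O:1]C`

Let us start with the bonds. O1-N4 forms, while C7-N4 breaks and C2-O1 breaks. That is what the drawing of `C=[C:7]([N:4]=O)[C:2](=O)[O:1]C` asks of us if it is to fall apart into `C[O:1][N:4]=O` and `C=[C:7]=[C:2]=O`.

We read the connectivity off the board. C7 carries the nitroso nitrogen N4 and the ester carbon C2. C2 carries the methoxy oxygen O1. So O1, C2, C7 and N4 stand in a chain, and the methoxy group has to pass from C2 to N4 while N4 lets go of C7. C2-C7 rises to a double bond, which leaves the cumulated chain of the second fragment. At the saddle point the reacting atoms form a ring of four atoms.

Now we need an energy, and with it a convention. For everything we write from now on, the level is B3LYP-D3(BJ)/def2-SVP in the gas phase and the energies are given in electronic energy, unless something else is named; a barrier is counted from the minimum at the reactant end of the path.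

How high is the climb to that ring? Our optimised structures yield a barrier of 69.5 kcal/mol in electronic energy above the minimum at the reactant end of the path at B3LYP-D3(BJ)/def2-SVP in the gas phase. And where do the two fragments end up? Between the ends of the path we find a reaction energy of 51.3 kcal/mol in electronic energy between the minima at the two ends of the path at B3LYP-D3(BJ)/def2-SVP in the gas phase.

What happens to these numbers when the level changes and the structures stay as they are? We begin by taking the dispersion term away. The single points then return a barrier of 70.0 kcal/mol in electronic energy above the minimum at the reactant end of the path at B3LYP/def2-SVP//B3LYP-D3(BJ)/def2-SVP in the gas phase. For the fragments the same level has a reaction energy of 49.7 kcal/mol in electronic energy between the minima at the two ends of the path at B3LYP/def2-SVP//B3LYP-D3(BJ)/def2-SVP in the gas phase. As for the term itself, at B3LYP-D3(BJ)/def2-SVP, in electronic energy, the D3(BJ) dispersion term moves the barrier, counted from the minimum at the reactant end of the path, by 0.5 kcal/mol, which counts as about the same.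

Next we turn to the remaining level on our board. Here the climb comes out as a barrier of 81.7 kcal/mol in electronic energy above the minimum at the reactant end of the path at M06-2X/def2-TZVP//B3LYP-D3(BJ)/def2-SVP in the gas phase. The fragments come out with a reaction energy of 56.6 kcal/mol in electronic energy between the minima at the two ends of the path at M06-2X/def2-TZVP//B3LYP-D3(BJ)/def2-SVP in the gas phase. How does that barrier stand against the one we started from? In the calculation, going from B3LYP-D3(BJ)/def2-SVP to M06-2X/def2-TZVP//B3LYP-D3(BJ)/def2-SVP, in electronic energy in the gas phase, raises the barrier, counted from the minimum at the reactant end of the path, by 12.3 kcal/mol.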